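`CCC[CH2:9][C@H:2](C)[O:1][C:3](SC)=[S:6]`

Begin with the ring of atoms in which the bonds change: at the transition state, six reacting atoms form it, namely H9, C9, C2, O1, C3 and S6. You will find every one of them in the reaction as drawn: `CCC[CH2:9][C@H:2](C)[O:1][C:3](SC)=[S:6]>>CCC/[CH:9]=[CH:2]/C.CS[C:3](=[O:1])[SH:6]`. As drawn, from left to right, this step is a Chugaev elimination.

Now read the left side with me. C2 carries a methyl group and O1, and O1 is joined to C3. C3 holds S6 through a double bond and also bears a methylthio group. C9 is the next carbon along the chain from C2, and H9 is one of its hydrogens.

What has to happen, you can read off the two sides. H9-S6 forms. H9-C9 breaks, and C2-O1 breaks. That makes one new bond and two lost ones. C9-C2 rises to a double bond, as you see in the alkene `C/[CH:2]=[CH:9]/CCC`. O1-C3 rises to a double bond and C3-S6 drops to a single bond, as you see in `CS[C:3](=[O:1])[SH:6]`, where S6 carries the former H9.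

We need two conventions for the numbers. Energies are given in electronic energy at B3LYP-D3(BJ)/def2-SVP in the gas phase and a barrier is counted from the minimum at the reactant end of the path, unless something else is named. Also, bond orders are Wiberg bond orders in the IAO basis.

Here is the overall shape of what you are going to follow. The path runs in one stage.

Put your eye on the three bonds from the drawing, H9-S6, H9-C9 and C2-O1. 27% of the way along the stretch of the path in which the bonds change, the electronic energy at B3LYP-D3(BJ)/def2-SVP in the gas phase lies 28.3 kcal/mol above the minimum at the reactant end of the path; H9-S6 measures 2.09 Å (bond order 0.10), H9-C9 measures 1.11 Å (0.81), C2-O1 measures 1.85 Å (0.58).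

Where does the transition state lie? The transition state lies at 52% of the stretch of the path in which the bonds change.

How high is the climb to it? The calculation gives a barrier that comes to 33.1 kcal/mol in electronic energy above the minimum at the reactant end of the path at B3LYP-D3(BJ)/def2-SVP in the gas phase. Beside it stands a barrier that comes to 39.5 kcal/mol in electronic energy above the minimum at the reactant end of the path at ωB97M-V/def2-TZVP//B3LYP-D3(BJ)/def2-SVP in the gas phase.

How far have the bond changes come at that saddle point? Judged by how far the bond changes have come at the transition state, 44% on average (under 40% early, over 60% late), the transition state is central; the per cent of the stretch says where it lies on the way, which is another measure.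

Does C2-O1 change together with the two bonds to H9, or one after the other? Along the path C2-O1 changes before H9-S6. Likewise, along the path C2-O1 changes before H9-C9.

Now look again at H9-S6, H9-C9 and C2-O1. 74% of the way along the stretch of the path in which the bonds change, the electronic energy at B3LYP-D3(BJ)/def2-SVP in the gas phase lies 24.9 kcal/mol above the minimum at the reactant end of the path; H9-S6 measures 1.40 Å (bond order 0.80), H9-C9 measures 1.70 Å (0.14), C2-O1 measures 2.28 Å (0.06). The point at 74% of that stretch is not the path's end: its energy stands 18.0 kcal/mol above the minimum at the product end of the path. The step as a whole carries a reaction energy that comes to 6.9 kcal/mol in electronic energy between the minima at the two ends of the path at B3LYP-D3(BJ)/def2-SVP in the gas phase.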